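Bonds to break in `C[N:2]1[C:8](=O)[CH2:5][C@@H:1]1c1ccncc1>>C[N:2]=[C:8]=O.c1cc([CH:1]=[CH2:5])ccn1`: C5-C8 and C1-N2. As drawn, from left to right, this step is a [2+2] cycloreversion of a beta-lactam to an alkene and an isocyanate.

The left side is one molecule, `C[N:2]1[C:8](=O)[CH2:5][C@@H:1]1c1ccncc1`, with a four-membered ring of N2, C8, C5 and C1. N2 is the ring nitrogen: it carries a methyl group and is bonded to C8 and C1. C8 is the amide carbonyl carbon, with its oxygen outside the ring. C5 is a methylene carbon between C8 and C1. C1 carries one hydrogen and a pyridine ring, attached through the ring carbon opposite the pyridine nitrogen; C1 is a stereocentre on the left side and is none on the right. The right side is two molecules. `C[N:2]=[C:8]=O` is methyl isocyanate, a chain of methyl carbon, N2, C8 and oxygen, with C8 doubly bonded to both its neighbours. `[CH2:5]=[CH:1]c1ccncc1` is the vinylpyridine: C5 is the methylene end of its vinyl group, and C1 is the vinyl carbon on the pyridine ring. Neither product holds a bond between atoms that were unbonded in the ring. N2-C8 rises to a double bond, and C5-C1 rises to a double bond.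

By reaction energy is meant the difference between the separate, relaxed molecules of the two sides; both levels are run on one set of geometries, from B3LYP-D3(BJ)/def2-SVP; electronic energies in the gas phase are used throughout. At B3LYP-D3(BJ)/def2-SVP this step's reaction energy is 17.5 kcal/mol; at B3LYP-D3(BJ)/def2-TZVP it is 11.1 kcal/mol; the shift is -6.4 kcal/mol. Over 46 counted steps of this class, the shift has its median at -6.6 kcal/mol; -7.4 kcal/mol to -6.4 kcal/mol holds eight of ten; among those counted, this step lies at the upper end of that span. Given a further step of the class, its reaction energy at B3LYP-D3(BJ)/def2-SVP less 6.6 kcal/mol stands for the one at B3LYP-D3(BJ)/def2-TZVP, with a margin of 0.8 kcal/mol, as far as that span reaches from the median; it is the shift's spread that the margin measures: how near either level comes to the true value is another matter. For this step the rule yields 17.5 kcal/mol less 6.6 kcal/mol, that is 10.9 kcal/mol, where B3LYP-D3(BJ)/def2-TZVP gives 11.1 kcal/mol, 0.2 kcal/mol away, inside the margin.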